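`C1CC1[N+:9](=[CH2:2])[O-:8].COC[C:7]#[CH:5]>>COC[C:7]1=[CH:5][O:8][N:9](C2CC2)[CH2:2]1`

`COC(=O)C[N+:9](=[CH2:2])[O-:8].COC[C:7]#[CH:5]>>COC[C:7]1=[CH:5][O:8][N:9](CC(=O)OC)[CH2:2]1`

Each of the two reactions drawn here, read from left to right, is a 1,3-dipolar cycloaddition of a nitrone to an alkyne.

Same in both reactions: the alkyne partner and the nitrone core. The alkyne is methyl propargyl ether, with a hydrogen on C5 and a methoxymethyl group on C7. In the nitrone core, C2 is a methylene end double-bonded to N9, which bears the formal positive charge, and O8 sits on N9 with the formal negative charge. In the cyclopropyl member and the (methoxycarbonyl)methyl member alike, two bonds form in the same step: C2-C7 and O8-C5. No bond breaks as drawn: C2-N9 drops to a single bond, and the triple bond C7-C5 becomes a double bond. The one change is the group on N9. The cyclopropyl member has a three-membered carbon ring there, joined through one ring carbon. The (methoxycarbonyl)methyl member has a methylene carrying a methyl ester. N9 takes on no new bond partner; it is the atom between C2 and O8, which each take one. The products are neutral five-membered rings running O8, N9, C2, C7, C5, with the methoxymethyl group on C7 and the varied group on N9.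

The zero of both barriers is the separated molecules; at 1.0 kcal/mol or less a gap counts as too close to call; all barriers here are electronic energies in the gas phase; the energies at both levels rest on the geometries optimised at B3LYP-D3(BJ)/def2-SVP.

At B3LYP-D3(BJ)/def2-SVP, the cyclopropyl member has a barrier of 8.7 kcal/mol and the (methoxycarbonyl)methyl member one of 3.1 kcal/mol, a gap of 5.6 kcal/mol with the (methoxycarbonyl)methyl member as the lower.

The barriers at ωB97M-V/def2-TZVP are 13.6 kcal/mol for the cyclopropyl member and 9.9 kcal/mol for the (methoxycarbonyl)methyl member; the gap is 3.7 kcal/mol, and the lower barrier is the (methoxycarbonyl)methyl member's.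

The barriers move by +4.9 kcal/mol for the cyclopropyl member and by +6.8 kcal/mol for the (methoxycarbonyl)methyl member between B3LYP-D3(BJ)/def2-SVP and ωB97M-V/def2-TZVP; taken as the (methoxycarbonyl)methyl member's barrier less the cyclopropyl member's, the gap is -5.6 kcal/mol at B3LYP-D3(BJ)/def2-SVP and -3.7 kcal/mol at ωB97M-V/def2-TZVP, a move of 1.9 kcal/mol.

Across 430 counted pairs of 410 reactions in this class, barriers move by 4.8 kcal/mol in the median, gaps by 0.5 kcal/mol, each taken without its sign; in eight of ten pairs the gap moves by 0.9 kcal/mol at most; 282 of the pairs have a gap that is called at B3LYP-D3(BJ)/def2-SVP: at ωB97M-V/def2-TZVP the order is kept in 232 of these, turned round in 1 and too close to call in 49; the class's count takes in this pair too.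

If a further pair of this class is in question, the gap at B3LYP-D3(BJ)/def2-SVP stands for the gap at ωB97M-V/def2-TZVP, give or take 0.9 kcal/mol in eight cases of ten; a barrier by itself moves by 4.8 kcal/mol in the median, at least twice as far as a gap (0.5 kcal/mol); these numbers leave aside how near either level comes to the truth.

The gap of this pair moves by 1.9 kcal/mol, which lies beyond the 0.9 kcal/mol that covers eight cases of ten; the pair's order holds: the (methoxycarbonyl)methyl member has the lower barrier at B3LYP-D3(BJ)/def2-SVP and at ωB97M-V/def2-TZVP.

How often such an estimate holds was counted on some computed cases of the class; for further cases it may hold less often.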